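Let us put the step on the board: `COC[CH2:5][OH:9].C/[N:3]=[CH:2]/C1CC1>>COC[CH:5]=[O:9].C[NH:3][CH2:2]C1CC1`.

Two bonds have to form, H5-C2 and H9-N3, and two have to break, H5-C5 and O9-H9. We follow the two hydrogens: H5 leaves C5 of the alcohol for C2 of the imine, and H9 leaves O9 for N3. C5-O9 rises to a double bond, and C2-N3 drops to a single bond. The methoxy group stands on the carbon next to C5, the three-membered ring stands on C2, and the methyl group stands on N3; the drawing keeps all three unchanged. The step drawn here, read from left to right, is an uncatalysed transfer of two hydrogens from an alcohol to an imine.

We optimise the saddle point and the minima on both sides at B3LYP-D3(BJ)/def2-SVP, and every other level here is a single point on those structures. How high does the saddle point stand at each level? How far apart are the numbers from one level to the next? And what separates the two sides of the step?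

One convention for the board: unless something else is named, barriers are counted from the separated molecules and given in electronic energy, in the gas phase, at B3LYP-D3(BJ)/def2-SVP. Our opening entry for the computed climb is a barrier of 21.3 kcal/mol above the separated molecules, in electronic energy at B3LYP-D3(BJ)/def2-SVP in the gas phase. Beside it we write a barrier of 28.5 kcal/mol above the separated molecules, in electronic energy at B3LYP/def2-SVP//B3LYP-D3(BJ)/def2-SVP in the gas phase. The third entry in the row is a barrier of 31.9 kcal/mol above the separated molecules, in electronic energy at M06-2X/6-311+G(d,p)//B3LYP-D3(BJ)/def2-SVP in the gas phase.

Now a new row for the two ends of the step, the alcohol and imine on one side and the two products on the other. We begin this row with a reaction energy that comes to 1.7 kcal/mol between the separate, relaxed molecules of the two sides, in electronic energy at B3LYP-D3(BJ)/def2-SVP in the gas phase. Next to it stands a reaction energy that comes to 2.5 kcal/mol between the separate, relaxed molecules of the two sides, in electronic energy at B3LYP/def2-SVP//B3LYP-D3(BJ)/def2-SVP in the gas phase. The row closes with a reaction energy that comes to 4.3 kcal/mol between the separate, relaxed molecules of the two sides, in electronic energy at M06-2X/6-311+G(d,p)//B3LYP-D3(BJ)/def2-SVP in the gas phase.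

We return to the saddle point and hold the other two levels against the level of the optimisation, in the same order as before. In electronic energy in the gas phase, the change from B3LYP-D3(BJ)/def2-SVP to B3LYP/def2-SVP//B3LYP-D3(BJ)/def2-SVP raises the barrier, counted from the separated molecules, by 7.2 kcal/mol. For the third entry, in electronic energy in the gas phase, the change from B3LYP-D3(BJ)/def2-SVP to M06-2X/6-311+G(d,p)//B3LYP-D3(BJ)/def2-SVP raises the barrier, counted from the separated molecules, by 10.6 kcal/mol.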